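`C[N:9]1[C:6](=[O:2])[C:8](=O)[C:3](Cl)=[C:1]1c1ccc(Cl)cc1`

Notes on one swap at C1. The 4-chlorophenyl reactant is drawn as `C[N:9]1[C:6](=[O:2])[C:8](=O)[C:3](Cl)=[C:1]1c1ccc(Cl)cc1`, a five-membered ring. N9 carries the methyl group, C6 and C8 are neighbouring carbonyl carbons, C3 carries a chlorine, and C1 carries the aryl group. The step as drawn: `C[N:9]1[C:6](=[O:2])[C:8](=O)[C:3](Cl)=[C:1]1c1ccc(Cl)cc1>>C/[N:9]=[C:1](\c1ccc(Cl)cc1)[C:3](Cl)=[C:8]=O.[C-:6]#[O+:2]`. N9-C6 breaks and C6-C8 breaks, and C6 leaves with O2 as carbon monoxide. In the same step N9-C1 rises to a double bond, C3-C1 drops to a single bond, C8-C3 rises to a double bond, and C6-O2 rises to a triple bond.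

The other member is `C[N:9]1[C:6](=[O:2])[C:8](=O)[C:3](Cl)=[C:1]1c1c(F)c(F)c(F)c(F)c1F`, with pentafluorophenyl on C1. Fluorine stands on all five free ring carbons there. Everything else is unchanged. The swapped group sits on C1, which is bonded to N9, and N9 is an atom that gives up a bond. C1 itself keeps all its drawn neighbours.

Open questions: how high is the barrier in each member, and where does each step end? Energies are given in electronic energy at ωB97M-V/def2-TZVP//B3LYP-D3(BJ)/def2-SVP in the gas phase, unless something else is named, and a barrier is counted from the reactant at its lowest located minimum. For the change on C1, going from the pentafluorophenyl member to the 4-chlorophenyl member raises the barrier in electronic energy above the reactant at its lowest located minimum at ωB97M-V/def2-TZVP//B3LYP-D3(BJ)/def2-SVP in the gas phase by 1.8 kcal/mol, from 45.6 kcal/mol to 47.4 kcal/mol.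

Now the two saddle points, one member beside the other. By bond order is meant the Wiberg bond order in the IAO basis, at B3LYP-D3(BJ)/def2-SVP. The bond to ask about next is N9-C6, on the atom bonded to C1, and then C6-C8. How far has each come in each member, and how evenly do the two change? Here the two members are about the same in the mean share of their change in bond order that the two breaking bonds have made, the share of its change in bond order that N9-C6 has made, the share of its change in bond order that C6-C8 has made and the synchronicity, all at the transition state. And the position along the path? In the calculation, the transition state is late in both members.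

Where does the step end? The products are `C/N=C(/C(Cl)=C=O)c1ccc(Cl)cc1` or `C/N=C(/C(Cl)=C=O)c1c(F)c(F)c(F)c(F)c1F`, each with carbon monoxide. For this end of the path, the reaction energy in electronic energy between the separate, relaxed molecules of the two sides at ωB97M-V/def2-TZVP//B3LYP-D3(BJ)/def2-SVP in the gas phase for the pentafluorophenyl member, 33.5 kcal/mol, is lower than that for the 4-chlorophenyl member, 36.1 kcal/mol. Last, the two members side by side once more: the barrier in electronic energy above the reactant at its lowest located minimum at B3LYP-D3(BJ)/def2-SVP in the gas phase for the 4-chlorophenyl member, 50.6 kcal/mol, is higher than that for the pentafluorophenyl member, 48.2 kcal/mol.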